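The forecaster thought at once of the enol ether oxygen as the built-in driving element. The reaction as drawn is `N#Cc1ccc(/[CH:6]=[CH:2]\[O:9][CH2:7][C:3]#[CH:1])cc1>>N#Cc1ccc([C@H:6]([CH:1]=[C:3]=[CH2:7])[CH:2]=[O:9])cc1`.

As drawn, from left to right, this step is a propargyl Claisen-type [3,3]-sigmatropic rearrangement to an allene.

What can be read off the drawing alone? In the reactant O9 is bonded to C2 and to C7. C2 is double-bonded to C6, which carries the aryl ring with its cyano group in the para position. C7 is joined to C3, and C3 is triple-bonded to the terminal carbon C1. In the product C6 bears the aryl ring, the aldehyde carbon C2 and the allene carbon C1. The drawing makes one bond and ends another: C6-C1 forms and O9-C7 breaks. C2-O9 rises to a double bond, C7-C3 rises to a double bond, and C6-C2 drops to a single bond. C3-C1 is drawn triple on the left and double on the right. The reacting atoms C6, C2, O9, C7, C3 and C1 form a ring of six atoms at the transition state.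

How high should the climb be, judged from these structures alone? The forecaster argued that C6 would lose its double bond at the transition state. The forecaster reasoned that C6 would take on partial radical or anionic character there. The forecaster expected the electron-poor aryl ring to support that character. That delocalisation should lower the barrier a little. The loss of conjugation between the ring and the double bond should cost something in the product. The forecaster concluded that the aryl group would trim the barrier slightly.

How should the transition state look? The forecaster pictured O9-C7 as stretched at that point. The forecaster expected the forming distance C6-C1 to be the wider of the two. The forecaster judged that the geometry would be balanced. It should look neither like the reactant nor like the product.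

How high is the climb in the calculation? Energies are given in free energy (harmonic, 1 atm) at ωB97M-V/def2-TZVP//B3LYP-D3(BJ)/def2-SVP in the gas phase, unless something else is named, and a barrier is counted from the reactant at its lowest located minimum. Between the two ends of the step stands a reaction energy in free energy (harmonic, 1 atm) between the separate, relaxed molecules of the two sides at ωB97M-V/def2-TZVP//B3LYP-D3(BJ)/def2-SVP in the gas phase that comes to -19.5 kcal/mol. The climb to the saddle point comes out as a barrier of 33.5 kcal/mol in free energy (harmonic, 1 atm) above the reactant at its lowest located minimum at ωB97M-V/def2-TZVP//B3LYP-D3(BJ)/def2-SVP in the gas phase. The blind forecast of 30.5 kcal/mol for the barrier in free energy (harmonic, 1 atm) above the reactant at its lowest located minimum at ωB97M-V/def2-TZVP//B3LYP-D3(BJ)/def2-SVP in the gas phase lies 3.0 kcal/mol under the calculated value.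

What are the lengths of the two bonds that change? The new bond ends with a C6-C1 distance of 1.52 Å at the product end of the path, and the saddle point has a C6-C1 distance of 2.36 Å at the transition state. The forecast of 2.25 Å for C6-C1 is 0.11 Å shorter than the calculated value and counts as a hit.

The bond that breaks begins with an O9-C7 distance of 1.42 Å at the reactant end of the path, and the optimised saddle point has an O9-C7 distance of 1.92 Å at the transition state. The forecast of 1.95 Å for O9-C7 is 0.03 Å longer than the calculated value and counts as a hit.

What has become of the bonding around the ring at the saddle point? By bond order is meant the Wiberg bond order in the IAO basis, by charge the IAO charge, at B3LYP-D3(BJ)/def2-SVP. The two bonds in question stand at a C6-C1 bond order of 0.25 at the transition state and an O9-C7 bond order of 0.43. The bonds on the oxygen side of the ring carry a C2-O9 bond order of 1.41 and a C6-C2 bond order of 1.44. The bonds on the alkyne side carry a C7-C3 bond order of 1.40 and a C3-C1 bond order of 2.48.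

Where does the charge go? The charge on the oxygen runs from -0.31 e on O9 at the reactant end of the path to -0.41 e on O9 at the transition state. For the carbon that the oxygen parts from, the pair is -0.05 e on C7 at the reactant end of the path and -0.14 e on C7 at the transition state.

Which bond moves first, and how far has each come? The path has a single stage. Along the path O9-C7 changes before C6-C1. O9-C7 is further along than C6-C1 at the transition state. C6-C1 has covered 26% of the way to its product bond order at the transition state, and O9-C7 has covered 54% of the way to its product bond order. On average the two forming and breaking bonds stand at 40% of their change in bond order. The calculation assigns the saddle point a synchronicity of 0.65 at the transition state. The blind forecast that the transition state would be central holds: the saddle point is central.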